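What did the forecaster have to work with? It had two drawn reactants, `C[CH:5]=[O:6]` and `[H]/N=[CH:1]/[O:7]N`, the one product `[H]/N=[CH:1]\[O:6][CH:5](C)[O:7]N`, and the list of bonds that change. No length, no charge and no energy from any calculation lay before it. From the drawings alone anyone can read the bookkeeping. C5-O7 forms, O6-C1 forms, and C1-O7 breaks. The carbonyl bond C5-O6 drops to a single bond. The four reacting atoms C5, O6, C1 and O7 make up a four-membered ring at the saddle point.

What has to be known for a barrier? The forecaster reasoned that the imine nitrogen on C1 could take up positive charge as O7 leaves. It thought that O7 should be a fair nucleophile toward C5. The forecaster argued that a four-membered ring with several bonds changing at once would nonetheless be geometrically and orbitally awkward, so it expected a costly climb without a catalyst.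

What has to be known for the look of the transition state? The forecaster judged that the two sides should differ little in energy, and it therefore expected a central transition state. It expected C5-O7 to be the longer of the two forming bonds, since it pictured the carbonyl carbon being pyramidalised. It expected O6-C1 to be the shorter one, because it mistook C1 for the more electrophilic carbon, which in these reactants is the aldehyde carbon C5.

Now the geometry. The saddle point of the calculation shows C5-O7 at 1.71 Å and O6-C1 at 1.90 Å and C1-O7 at 1.74 Å at the transition state. Which of the two forming bonds is the tighter one? The answer from the calculation is that C5-O7 at the transition state, 1.71 Å, is shorter than O6-C1, 1.90 Å.

Lengths say nothing directly about how much bonding is there, and that calls for a definition: the charges are IAO charges and the bond orders are of Wiberg's kind, in the IAO basis, at B3LYP-D3(BJ)/def2-SVP on the data set's geometries. With that in hand, the ring has a C5-O7 bond order of 0.54 at the transition state, an O6-C1 bond order of 0.37 and a C1-O7 bond order of 0.51. The former carbonyl bond keeps a C5-O6 bond order of 1.30. How far has each bond come? On the forming pair: C5-O7 stands at 56% of its change in bond order, and O6-C1 stands at 35% of its change in bond order. On the breaking bond: C1-O7 stands at 54% of its change in bond order. The calculation adds that at the transition state, C1-O7 is further along than O6-C1. Over the whole ring, on average the three forming and breaking bonds stand at 48% of their change in bond order at the transition state.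

Where does the charge sit? The calculation gives C5 with a charge of 0.31 e and O6 with a charge of -0.52 e, then C1 with a charge of 0.24 e and O7 with a charge of -0.27 e.

How high is the saddle point? A convention comes before any energy: energies are given in electronic energy at B3LYP-D3/TZVP in the gas phase, unless something else is named, and a barrier is counted from the separate reactants, each as the data set optimised it on its own. The energies are the RGD1 data set's own, at B3LYP-D3/TZVP; the set assigned the saddle point to this reaction with a trained classifier and reports no path followed from it at a DFT level; bond orders and charges are ours, at B3LYP-D3(BJ)/def2-SVP on the data set's geometries. The calculation gives a 43.2 kcal/mol barrier in electronic energy at B3LYP-D3/TZVP in the gas phase (above the separate reactants, each as the data set optimised it on its own). How do the two sides compare? The calculation gives a reaction energy of -12.9 kcal/mol in electronic energy at B3LYP-D3/TZVP in the gas phase (between the molecules of the two sides, each as the data set optimised it on its own). At this level the calculation puts the product further below the separate reactants than the forecaster had guessed. For the way back it gives a reverse barrier of 56.1 kcal/mol in electronic energy at B3LYP-D3/TZVP in the gas phase (above the product as the data set optimised it on its own).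

The verdicts remain, item by item. On the height: the blind forecast of 38.0 kcal/mol for the barrier in electronic energy at B3LYP-D3/TZVP in the gas phase (above the separate reactants, each as the data set optimised it on its own) came out 5.2 kcal/mol too low. On the position of the saddle point: the blind forecast that the transition state would be central holds: this is a central transition state. On the bond to the carbonyl carbon: the blind forecast of 1.95 Å for C5-O7 at the transition state came out 0.24 Å too long. On the bond to the imidate carbon: the forecast of 1.80 Å for O6-C1 came out 0.10 Å too short, which counts as a hit.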